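The one bond to break, as drawn in `CO[C:6]1=[C:8](OC)[C@@H:1](c2ccoc2)[C:2]1=O>>CO[C:6](/[C:8](OC)=[CH:1]/c1ccoc1)=[C:2]=O`, is C2-C1. The other changes lie in bonds that stay in place. C6-C8 drops to a single bond. C8-C1 rises to a double bond. C2-C6 rises to a double bond. The four-membered ring of the reactant is gone in the product, which is an open chain. C1 keeps its hydrogen and its furan ring, and the two methoxy groups stay on C6 and C8.

As drawn, from left to right, this step is an electrocyclic ring opening of a cyclobutenone to a vinylketene.

A synthetic chemist wants one figure for the cost of such a step, yet one saddle point can carry several figures, all correct. How high is the climb in bare electronic energy? What happens to that figure as each correction comes in? And where does the step end?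

To start with the numbers, read every energy as electronic energy at ωB97M-V/def2-TZVP on geometries from B3LYP-D3(BJ)/def2-SVP in the gas phase unless the sentence names something else, and every barrier as measured from the minimum at the reactant end of the path. The step faces a barrier in electronic energy above the minimum at the reactant end of the path at ωB97M-V/def2-TZVP//B3LYP-D3(BJ)/def2-SVP in the gas phase that comes to 27.6 kcal/mol.

The vibrations come in next, and with them the step carries a barrier in electronic energy with zero-point energy above the minimum at the reactant end of the path at ωB97M-V/def2-TZVP//B3LYP-D3(BJ)/def2-SVP in the gas phase that comes to 26.1 kcal/mol. Moving on to heat content, the calculation arrives at a barrier in enthalpy above the minimum at the reactant end of the path at ωB97M-V/def2-TZVP//B3LYP-D3(BJ)/def2-SVP in the gas phase that comes to 26.0 kcal/mol.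

The free energy of activation is the gap in Gibbs free energy between the saddle point and the starting minimum, at a stated temperature and standard state. For this step the figure is a barrier in free energy (harmonic, 1 atm) above the minimum at the reactant end of the path at ωB97M-V/def2-TZVP//B3LYP-D3(BJ)/def2-SVP in the gas phase that comes to 27.0 kcal/mol. Treating the low modes differently gives a barrier in free energy (low modes after Grimme, 1 atm) above the minimum at the reactant end of the path at ωB97M-V/def2-TZVP//B3LYP-D3(BJ)/def2-SVP in the gas phase that comes to 26.5 kcal/mol.

The standard state is the last choice on the way. In the harmonic treatment, the step then shows a barrier in free energy (harmonic, 1 M) above the minimum at the reactant end of the path at ωB97M-V/def2-TZVP//B3LYP-D3(BJ)/def2-SVP in the gas phase that comes to 27.0 kcal/mol. With the low-mode treatment, the entry is a barrier in free energy (low modes after Grimme, 1 M) above the minimum at the reactant end of the path at ωB97M-V/def2-TZVP//B3LYP-D3(BJ)/def2-SVP in the gas phase that comes to 26.5 kcal/mol.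

That leaves the end of the path. The step has a reaction energy in electronic energy between the minima at the two ends of the path at ωB97M-V/def2-TZVP//B3LYP-D3(BJ)/def2-SVP in the gas phase that comes to 16.7 kcal/mol. It also has a reaction energy in electronic energy between the minima at the two ends of the path at B3LYP-D3(BJ)/def2-SVP in the gas phase that comes to 12.6 kcal/mol.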